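Start with what sits where in `N#CC[C:4](/[CH:5]=[CH:9]\[CH:6]=[CH2:8])=[O:2]`. The chain runs from the carbonyl oxygen O2 through C4, C5, C9 and C6 to the unsubstituted methylene end C8, and the middle double bond is drawn cis. C4 also carries a cyanomethyl group, which lies outside the reacting chain. In the product `N#CC[C:4]1=[CH:5][CH:9]=[CH:6][CH2:8][O:2]1` the C8-O2 bond forms, and a six-membered ring results. C4-O2 drops to a single bond, as do C8-C6 and C9-C5. C5-C4 rises to a double bond, and so does C6-C9.

The forecaster reasoned that six electrons shift in a thermally allowed ring closure. It reasoned that the two sides should lie close in energy, since a carbonyl double bond and linear conjugation would be traded for a new single bond and an enol ether. It expected the ring side to be slightly ahead in electronic energy, and it thought that the cyanomethyl group would push a little further that way. For the climb, the forecaster argued that the oxygen lone pair should help the closure along and that the cis geometry would already be in place.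

Now to the energies, with the convention up front: energies are given in electronic energy at ωB97M-V/def2-TZVP//B3LYP-D3(BJ)/def2-SVP in the gas phase, unless something else is named, and a barrier is counted from the reactant at its lowest located minimum. For the saddle point the calculation gives a barrier in electronic energy above the reactant at its lowest located minimum at ωB97M-V/def2-TZVP//B3LYP-D3(BJ)/def2-SVP in the gas phase that comes to 22.1 kcal/mol. On that height, the blind forecast of 26.0 kcal/mol for the barrier in electronic energy above the reactant at its lowest located minimum at ωB97M-V/def2-TZVP//B3LYP-D3(BJ)/def2-SVP in the gas phase was 3.9 kcal/mol too high. The blind forecast of -4.0 kcal/mol for the reaction energy in electronic energy between the separate, relaxed molecules of the two sides at ωB97M-V/def2-TZVP//B3LYP-D3(BJ)/def2-SVP in the gas phase was 1.0 kcal/mol too low, which counts as a hit.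

The same saddle point can be quoted in other kinds of energy. With vibrations added, going from electronic energy to electronic energy with zero-point energy at B3LYP-D3(BJ)/def2-SVP in the gas phase moves the barrier, counted from the reactant at its lowest located minimum, by 0.0 kcal/mol, which counts as about the same. Going from electronic energy to enthalpy at B3LYP-D3(BJ)/def2-SVP in the gas phase moves the barrier, counted from the reactant at its lowest located minimum, by 0.8 kcal/mol, which counts as about the same. The harmonic treatment yields a barrier in free energy (harmonic, 1 atm) above the reactant at its lowest located minimum at ωB97M-V/def2-TZVP//B3LYP-D3(BJ)/def2-SVP in the gas phase that comes to 23.7 kcal/mol. With the soft vibrations handled after Grimme, one finds a barrier in free energy (low modes after Grimme, 1 atm) above the reactant at its lowest located minimum at ωB97M-V/def2-TZVP//B3LYP-D3(BJ)/def2-SVP in the gas phase that comes to 23.2 kcal/mol. The standard state of a free energy for dissolved species is a fixed reference concentration of one mole per litre in place of a reference gas pressure. Quoted that way, the harmonic number is a barrier in free energy (harmonic, 1 M) above the reactant at its lowest located minimum at ωB97M-V/def2-TZVP//B3LYP-D3(BJ)/def2-SVP in the gas phase that comes to 23.7 kcal/mol.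

The starting point of the count is the other choice. Followed back from the saddle point, the path ends in a minimum of its own, and from there the calculation has a barrier in electronic energy above the minimum at the reactant end of the path at ωB97M-V/def2-TZVP//B3LYP-D3(BJ)/def2-SVP in the gas phase that comes to 16.5 kcal/mol.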